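What happens in this step, and how far and which way is its barrier corrected between two kinds of energy, with what margin for a further step of the same class?

Groups first, in the reaction as drawn, `Br[C:1]([CH:3]=[CH2:5])=[CH2:2].COC[C:6](C)=[S:7]>>COC[C@@:6]1(C)[CH2:2][C:1](Br)=[CH:3][CH2:5][S:7]1`: a bromine atom sits on C1, right next to the reacting end C2, and C6 carries a methyl group and a methoxymethyl group.

As drawn, from left to right, this step is a hetero-Diels-Alder reaction of a diene with a thiocarbonyl compound.

The diene `[CH2:5]=[CH:3][C:1](=[CH2:2])Br` is a chain of four carbons, C2, C1, C3 and C5, with its double bonds at C2-C1 and C3-C5. Its two ends, C2 and C5, are methylene carbons. The thiocarbonyl compound `COC[C:6](C)=[S:7]` has its double bond between C6 and S7. Two bonds form: C2-C6 forms between the methylene end beside the bromine-bearing carbon and the thiocarbonyl carbon, and C5-S7 forms between the other methylene end and the sulfur atom. C6-S7 drops to a single bond. C2-C1 and C3-C5 each drop to a single bond, and C1-C3 rises to a double bond. The product `COC[C@@:6]1(C)[CH2:2][C:1](Br)=[CH:3][CH2:5][S:7]1` has a new six-membered ring, in which C6 now bears the methyl group, the methoxymethyl group, C2 and S7, and S7 now bears C6 and C5.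

One level throughout, B3LYP-D3(BJ)/def2-SVP, gas phase, geometries and harmonic frequencies included; in this class two molecules meet at the saddle point; each barrier is taken from the separated molecules.

A barrier with zero-point energy is the electronic barrier plus the change in the energy that vibrations retain at absolute zero.

On this step a correction of +1.8 kcal/mol links the electronic barrier, 2.6 kcal/mol, to the barrier with zero-point energy, 4.4 kcal/mol.

With 148 of the class's steps counted the median correction is +1.4 kcal/mol; four in five range from +0.9 kcal/mol to +1.8 kcal/mol; the step told here lies at the upper end of that range.

The rule to carry over: electronic barrier plus 1.4 kcal/mol gives the barrier with zero-point energy, within 0.5 kcal/mol for at least four in five counted steps.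

Tried on this step: 2.6 kcal/mol and 1.4 kcal/mol add up to 4.0 kcal/mol; the calculation gives 4.4 kcal/mol: 0.4 kcal/mol off, inside the margin. This step's electronic barrier is better taken from ωB97M-V/def2-TZVP, which on the same geometries gives 9.9 kcal/mol.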